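How high is the barrier to this turn? Turn to the drawing: `C(C[S:4][c:9]1[n:5](-[c:7]2[c:2]([Br:3])cc(c[cH:8]2)C)[n:6]nn1)(Nc1ccccc1[N+]([O-])=O)=O`. You find a benzene ring with a methyl group opposite C7 and a bromine on C2, bonded through C7 to N5 of a five-membered tetrazole ring, while C9 of that ring carries S4 and a chain that runs through an amide to a nitro-bearing benzene ring. A neural network potential named OrbMol v2 provided the structures and energies. The moving part is the bond N5-C7, which joins the tetrazole to the bromine-bearing ring. The motion is a rotation about the bond between two aromatic rings, by way of the flat form. Around N5-C7, N6 is bare, C9 bears a sulfur substituent, C8 bears a hydrogen and C2 bears a bromine. In the flat form C9 lines up with C8, and N6 with C2.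

The forecaster, given only the drawing and the motion, judged that both sides of the bond carried substituents, with bromine and sulfur as the large partners and H8 and the lone pair of N6 as the small ones. The flat form in question looked the kinder of the pair, since it matched bromine with a lone pair and sulfur with a hydrogen and spared a meeting of bromine with sulfur. Even so, the forecaster counted it as costly, with bromine pressed against N6 and S4 pressing on H8. The wide outer angles of the five-membered ring seemed to ease those contacts a little, and the forecaster allowed some regained conjugation, though only weak, as the electron-poor tetrazole nitrogen donated little across the bond. At the start the forecaster pictured the rings stopping short of a right angle, with bromine and sulfur pushing towards it and a pull from the side chain holding them back. For the barrier the forecaster added the contacts together, took off the regained conjugation and the in-plane bending of the bonds, and assumed that the flexible side chain relaxed away and added little.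

Where do the rings go during the turn? The angle between the two ring planes reads 1° at the saddle point, against about 75° before the turn and about 80° after the turn. The guess of 75° for the twist at the start met the computed value. At the transition state the torsion C9-N5-C7-C2 comes to -179°. Where C9 passes C8, S4···H8 closes to 2.29 Å in the transition state. At the transition state, where N6 meets C2, N6···Br3 is down to 2.94 Å. N5-C7 is 1.42 Å before the turn, 1.43 Å at the transition state and 1.42 Å after the turn. The angle C9-N5-C7 reads 132° at the transition state, against 129° before the turn and 130° after the turn. The potential imitates ωB97M-V/def2-TZVPD. And what does the turn cost you? Barriers start from the first minimum, as gas-phase electronic energy. The computation shows a barrier of 12.2 kcal/mol. The path started from one starting conformer. The end lies at 0.0 kcal/mol against the start, which counts as level. The passage with C9 facing C2 was not computed. The guess of 8.0 kcal/mol for the barrier proved 4.2 kcal/mol too low.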